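How much does the barrier of this step depend on the level of theory, if the same saddle point is taken to other levels?

Let us begin with the drawing: `Cl/[CH:2]=[CH:5]/[CH:3]=[CH2:6].FC(F)[CH:1]=[O:8]>>FC(F)[C@@H:1]1[C@@H:2](Cl)[CH:5]=[CH:3][CH2:6][O:8]1`. Chlorine sits on C2, at one end of the diene chain, and C6 at the other end is a methylene end that carries no substituent. On the other partner, a difluoromethyl group stands on the carbonyl carbon C1, and O8 is the carbonyl oxygen.

Now pair the ends. C2 meets C1 and C6 meets O8, so two bonds form: C2-C1 and C6-O8. The product has a ring of six atoms that contains O8, with the chlorine and the difluoromethyl group on the neighbouring carbons C2 and C1. In the same step, C2-C5 drops to a single bond, C3-C6 drops to a single bond, C1-O8 drops to a single bond, and C5-C3 rises to a double bond.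

As drawn, from left to right, this step is a hetero-Diels-Alder reaction of a diene with a heterodienophile.

The saddle point of this step was optimised at B3LYP-D3(BJ)/def2-SVP in gas phase, and so were the minima on both sides. At the saddle point the reacting atoms form a ring of six atoms, and the transition state is exo. Each of the other levels is a single point on those geometries.

Two things are open. How far does each of the other levels shift the barrier, and in which direction? And what barrier does each level then give? Unless something else is named, barriers are counted from the separated molecules and given in electronic energy, in the gas phase, at B3LYP-D3(BJ)/def2-SVP.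

Begin by keeping the functional and changing the basis set: in electronic energy in the gas phase, the change from B3LYP-D3(BJ)/def2-SVP to B3LYP-D3(BJ)/6-31G(d)//B3LYP-D3(BJ)/def2-SVP moves the barrier, counted from the separated molecules, by 0.9 kcal/mol: the two values count as about the same. Now keep the basis set and change the functional: in electronic energy in the gas phase, the change from B3LYP-D3(BJ)/def2-SVP to PBE0-D3(BJ)/def2-SVP//B3LYP-D3(BJ)/def2-SVP lowers the barrier, counted from the separated molecules, by 1.4 kcal/mol. A third functional on that same basis set comes next: in electronic energy in the gas phase, the change from B3LYP-D3(BJ)/def2-SVP to ωB97X-D/def2-SVP//B3LYP-D3(BJ)/def2-SVP raises the barrier, counted from the separated molecules, by 4.8 kcal/mol. The remaining level has a new functional and a new basis set: in electronic energy in the gas phase, the change from B3LYP-D3(BJ)/def2-SVP to M06-2X/def2-TZVP//B3LYP-D3(BJ)/def2-SVP raises the barrier, counted from the separated molecules, by 7.0 kcal/mol.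

Now the barriers themselves, in the same order. The level of the geometry comes first, with a 15.4 kcal/mol barrier in electronic energy above the separated molecules at B3LYP-D3(BJ)/def2-SVP in the gas phase. The new basis set brings a 14.5 kcal/mol barrier in electronic energy above the separated molecules at B3LYP-D3(BJ)/6-31G(d)//B3LYP-D3(BJ)/def2-SVP in the gas phase. Next stands a 14.0 kcal/mol barrier in electronic energy above the separated molecules at PBE0-D3(BJ)/def2-SVP//B3LYP-D3(BJ)/def2-SVP in the gas phase. The third functional gives a 20.2 kcal/mol barrier in electronic energy above the separated molecules at ωB97X-D/def2-SVP//B3LYP-D3(BJ)/def2-SVP in the gas phase. The remaining level closes the series with a 22.4 kcal/mol barrier in electronic energy above the separated molecules at M06-2X/def2-TZVP//B3LYP-D3(BJ)/def2-SVP in the gas phase.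

What about the two ends of the path, the separate reactants and the ring product? The step has a reaction energy of -31.9 kcal/mol in electronic energy between the separate, relaxed molecules of the two sides at B3LYP-D3(BJ)/def2-SVP in the gas phase. Next comes a reaction energy of -31.9 kcal/mol in electronic energy between the separate, relaxed molecules of the two sides at B3LYP-D3(BJ)/6-31G(d)//B3LYP-D3(BJ)/def2-SVP in the gas phase. After that stands a reaction energy of -40.1 kcal/mol in electronic energy between the separate, relaxed molecules of the two sides at PBE0-D3(BJ)/def2-SVP//B3LYP-D3(BJ)/def2-SVP in the gas phase. The series continues with a reaction energy of -36.6 kcal/mol in electronic energy between the separate, relaxed molecules of the two sides at ωB97X-D/def2-SVP//B3LYP-D3(BJ)/def2-SVP in the gas phase. It closes with a reaction energy of -32.3 kcal/mol in electronic energy between the separate, relaxed molecules of the two sides at M06-2X/def2-TZVP//B3LYP-D3(BJ)/def2-SVP in the gas phase.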